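What happens to this ring closure when the methyl group on the triple bond is replaced by a chloro group?

Let's start with what both reactions share. Both begin from the same molecule, `[S-][N+]#Cc1ccc(Cl)cc1`, and in both it adds across a carbon-carbon triple bond that has a hydrogen on one end. The methyl member, as drawn, is `Clc1ccc([C:3]#[N+:4][S-:9])cc1.C[C:6]#[CH:8]>>C[c:6]1[c:3](-c2ccc(Cl)cc2)[n:4][s:9][cH:8]1`. Two bonds form in each reaction: C3-C6 and S9-C8. Each drawn product holds a new five-membered ring.

Now for the one difference. The triple-bond partner is `[CH:8]#[C:6]C` in the methyl member and `[CH:8]#[C:6]Cl` in the chloro member. The group that varies stands directly on C6, an atom that gains a bond. That leaves four questions. How high is the barrier in each member? How far has each new bond come at the transition state? What charge sits on C6 there? Where does each reaction end?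

Take the barrier to begin with. For the energies, the level is ωB97M-V/def2-TZVP//B3LYP-D3(BJ)/def2-SVP in the gas phase and the energies are given in electronic energy, unless something else is named; a barrier is counted from the separated molecules. In the calculation, from the methyl member to the chloro member the barrier in electronic energy above the separated molecules at ωB97M-V/def2-TZVP//B3LYP-D3(BJ)/def2-SVP in the gas phase goes down by 1.2 kcal/mol, from 13.3 kcal/mol to 12.1 kcal/mol.

Next, look inside each transition state. Here, by bond order is meant the Wiberg bond order in the IAO basis, by charge the IAO charge, at B3LYP-D3(BJ)/def2-SVP. As for its place on the path, the transition state is early in both members. The bond to ask about is C3-C6, which forms on the atom bearing the group, and beside it S9-C8 at the other end of the triple bond. S9-C8 and C3-C6 are about equally far along at the transition state of the methyl member, and S9-C8 and C3-C6 are about equally far along at the transition state of the chloro member. Across the pair, the two members are about the same in the mean share of their change in bond order that the two forming bonds have made, the charge on C3, the charge on S9, the charge on C8 and the synchronicity, all at the transition state.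

Now turn to the atom that bears the group, where the charge on C6 at the transition state of the methyl member, -0.07 e, is more positive than that at the transition state of the chloro member, -0.16 e.

Each path ends at its ring, `Cc1csnc1-c1ccc(Cl)cc1` for the methyl member and `Clc1ccc(-c2nscc2Cl)cc1` for the chloro member. For these finished rings, the reaction energy in electronic energy between the separate, relaxed molecules of the two sides at ωB97M-V/def2-TZVP//B3LYP-D3(BJ)/def2-SVP in the gas phase for the methyl member, -84.4 kcal/mol, is higher than that for the chloro member, -91.2 kcal/mol.

A second pair of barriers stands beside the first: the barrier in electronic energy above the separated molecules at B3LYP-D3(BJ)/def2-SVP in the gas phase for the methyl member, 9.9 kcal/mol, is higher than that for the chloro member, 8.4 kcal/mol.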